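Which bonds change in the step `C[C:7](C)([N:4]=[CH2:6])[CH2:1]O>>C[C:7](C)=[N+:4]=[CH-:6].O[CH3:1]`, and how far, and which way, is the barrier of a step of this kind corrected? In the reactant `[CH2:6]=[N:4][C:7](C)(C)[CH2:1]O`, C7 carries no hydrogen: it bears two methyl groups, the nitrogen N4 and the hydroxymethyl group whose methylene carbon is C1. N4 is the nitrogen of an imine, joined by a double bond to the terminal methylene carbon C6, which holds H6 and one further hydrogen. C1 holds a hydroxyl group and two hydrogens. A carbon-hydrogen bond forms, a carbon-carbon bond breaks, a carbon-hydrogen bond breaks and a carbon-nitrogen single bond becomes a double bond: this step and the other members of its class, steps that start from one molecule, taken from two public data sets and computed anew, share this pattern of bonds. For the class it counts which bonds change and which of them share an atom, nothing else in the molecule; no member has more than 9 non-hydrogen atoms. The one reactant molecule gives two product molecules, `[CH-:6]=[N+:4]=[C:7](C)C` and `[CH3:1]O`. C6-H6 breaks and C1-H6 forms, which hands the hydrogen H6 from C6 to C1; these two carbons stand three bonds apart in the reactant, along the chain C1, C7, N4, C6. C7-C1 breaks, and this detaches C1 with its hydroxyl group from C7. C7-N4 rises to a double bond. In `[CH-:6]=[N+:4]=[C:7](C)C`, N4 stands between two double bonds, to C7 and to C6, and bears a formal positive charge, while C6 bears one hydrogen and a formal negative charge. In `[CH3:1]O`, methanol, C1 bears three hydrogens and the hydroxyl group. Measured from the minimum at the reactant end of the path, the two barriers share one level, B3LYP-D3(BJ)/def2-SVP in the gas phase, which also gave geometries and harmonic frequencies; in this class one molecule passes through the saddle point. To the electronic barrier is added the change in zero-point energy, the energy that a molecule's vibrations keep even at absolute zero. This step's barrier goes from 78.6 kcal/mol in electronic energy to 72.9 kcal/mol with zero-point energy: by -5.7 kcal/mol. 38 steps counted for the class: a median correction of -5.7 kcal/mol, four in five between -6.3 kcal/mol and -3.9 kcal/mol; this step's correction lies inside that range. An estimate for a further step of the class: its electronic barrier with 5.7 kcal/mol taken off, give or take 1.8 kcal/mol; at least four counted steps in five bear that out. 78.6 kcal/mol less 5.7 kcal/mol leaves 72.9 kcal/mol; computed: 72.9 kcal/mol; the gap, 0.0 kcal/mol, lies inside the margin.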